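Start with the groups on the reacting atoms. In `Cl[C:8]#[N+:3][O-:2]`, C8 carries a chlorine atom and no other substituent. C8 is triply bonded to N3, which bears the formal plus charge, and N3 is singly bonded to O2, which bears the formal minus charge. The whole molecule is an unbranched chain of four atoms: chlorine, C8, N3, O2. Its two reacting ends are C8 and O2, with N3 between them.

The partner is an alkene, `C[Si](C)(C)/[CH:5]=[CH:1]\C`. C5 and C1 are joined by a double bond and each has one hydrogen. C5 carries the trimethylsilyl group and C1 carries the methyl group, and these two groups are drawn on the same side of the double bond. Each alkene carbon therefore has one reacting neighbour and one substituent, and silicon is bonded directly to C5.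

The labels pair the ends like this: `Cl[C:8]#[N+:3][O-:2].C[Si](C)(C)/[CH:5]=[CH:1]\C>>C[Si](C)(C)[C@H:5]1[O:2][N:3]=[C:8](Cl)[C@H:1]1C`. The carbon bearing chlorine meets the carbon bearing methyl, and the oxygen meets the carbon bearing silicon. In this one step, C8-C1 forms, O2-C5 forms, C8-N3 drops to a double bond and C1-C5 drops to a single bond. At the transition state, the reacting atoms make a ring of five atoms.

The product is `C[C@@H:1]1[C:8](Cl)=[N:3][O:2][C@@H:5]1[Si](C)(C)C`, a neutral molecule with no formal charges drawn. Going round its five-membered ring, the order is O2, N3, C8, C1, C5, and the ring closes through the O2-C5 link. N3 and C8 share the ring's one double bond. The chlorine stays on C8, now a ring carbon. The methyl group stays on C1, which keeps one hydrogen and lies between C8 and C5. The trimethylsilyl group stays on C5, which also keeps one hydrogen and is now bonded to the ring oxygen. C1 and C5 are both drawn as stereocentres in the product.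

For this reaction's class there is a card, counted over 43 reactions that we computed ourselves; as drawn, each is a 1,3-dipolar cycloaddition of a nitrile oxide to an alkene, and each has a path that joins its two ends; all of them pair a nitrile oxide with a (Z)-1,2-disubstituted alkene, and vary in the group on the nitrile oxide's carbon and in the (Z) group across the double bond from the methyl group. The level is ωB97M-V/def2-TZVP//B3LYP-D3(BJ)/def2-SVP in the gas phase, the energies are electronic, and a barrier counts from the separated molecules. On the card the middle eight tenths of the barriers run from 7.0 kcal/mol to 14.9 kcal/mol, around a median of 10.3 kcal/mol. The card's test on itself: each member is left out in turn and given the median of the others; the mean absolute error is 2.7 kcal/mol, and 37% of the estimates lie within two kcal/mol. Left out in its turn, this reaction is given 10.3 kcal/mol. The barrier from the calculation itself is 7.3 kcal/mol. That lies inside the span of the card's middle eight tenths. The estimate came out 3.0 kcal/mol too high, a miss about as large as the card's mean error of 2.7 kcal/mol. At the saddle point, for C8-C1 eight of ten of the card's reactions have 2.18 Å to 2.34 Å, the card estimates 2.24 Å, and the calculation gives 2.29 Å; for O2-C5 eight of ten of the card's reactions have 2.32 Å to 2.65 Å, the card estimates 2.47 Å, and the calculation gives 2.50 Å. By how far its bonds have changed, this is an early transition state.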